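Let us begin with what is on the board. One ketene is `CC=[C:4]=[O:8]`: its middle carbon is C4, O8 sits doubly bonded on C4, and on the other side of C4 stands a carbon that bears a methyl group and a hydrogen. The other ketene is `CO[CH:1]=[C:6]=O`: its terminal carbon C1 bears a methoxy group and a hydrogen, and C1 is doubly bonded to C6, the middle carbon, which carries its own oxygen. So the methoxy group sits directly on a reacting atom, while the methyl group stands one carbon away from C4. With labels on the reacting atoms, the whole step is `CC=[C:4]=[O:8].CO[CH:1]=[C:6]=O>>C/C=[C:4]1\[O:8][C:6](=O)[C@H:1]1OC`.

The step drawn here, read from left to right, is a [2+2] cycloaddition of two ketenes to a 4-alkylidene beta-lactone (the diketene type).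

The product is `C/C=[C:4]1\[O:8][C:6](=O)[C@H:1]1OC`. It holds a four-membered ring. Each ketene gives two atoms to that ring: C1 and C6 from the methoxy-bearing one, C4 and O8 from the methyl-bearing one. Going round, C1 is joined to C4, C4 to O8, O8 to C6 and C6 back to C1. The oxygen on C6 stays outside the ring as a carbonyl oxygen, and the methyl-bearing carbon stays doubly bonded to C4, also outside the ring. Two bonds form, C1-C4 and C6-O8. C1-C6 drops to a single bond, and so does C4-O8.

What would one expect from these structures alone? The forecaster reasoned that the methoxy group should make C1 the electron-rich, nucleophilic end of its ketene, but mistook the cause: C1 is that end because of the oxygen on C6, not because of the methoxy group. C1 would then attack C4, the electrophilic carbon of the other ketene. That attack should push negative charge onto O8 and leave C6 electron-poor. Only then would O8 swing in to close onto C6. The forecaster concluded that C1-C4 would change first, with C6-O8 coming behind it. The descent from the transition state should run in two stages: first the carbon-carbon bond would finish, and then the ring would close through the carbon-oxygen bond. The forecaster pictured the transition state as central on the path. For the barrier, the forecaster reasoned that the ketenes would have to bend and that the methoxy group should bring the climb down relative to the parent case.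

Now we walk the path, and we need our terms: energies are given in electronic energy at B3LYP-D3(BJ)/def2-SVP in the gas phase, unless something else is named, and a barrier is counted from the complex of the two partners. The bond orders are of Wiberg's kind, in the IAO basis.

We keep our eyes on two gaps, the one between C1 and C4 and the one between C6 and O8, and we read them at the opening of the stretch. 1% into the stretch of the path in which the bonds change, the electronic energy at B3LYP-D3(BJ)/def2-SVP in the gas phase stands at 8.3 kcal/mol above the complex of the two partners; C1-C4 is 2.45 Å long (bond order 0.08), C6-O8 is 2.69 Å long (0.02).

Where on this stretch does the saddle point stand? The transition state lies at 32% of the stretch of the path in which the bonds change. And how high is it? The calculation gives a barrier in electronic energy above the complex of the two partners at B3LYP-D3(BJ)/def2-SVP in the gas phase that comes to 16.4 kcal/mol. Beside it stands a barrier in electronic energy above the complex of the two partners at ωB97M-V/def2-TZVP//B3LYP-D3(BJ)/def2-SVP in the gas phase that comes to 16.9 kcal/mol. The blind forecast of 22.0 kcal/mol for the barrier in electronic energy above the complex of the two partners at B3LYP-D3(BJ)/def2-SVP in the gas phase lies 5.6 kcal/mol over the calculated value. On the place of the saddle point, the blind forecast that the transition state would be central does not hold: judged by how far the bond changes have come, the transition state is early. At the transition state, C6-O8 is less advanced than C1-C4.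

Now the question of sequence: do the two new bonds change together, or one after the other? Each bond has its own marker on the stretch. C1-C4 reaches half of its change at 37% of the stretch of the path in which the bonds change, and C6-O8 reaches half of its change at 65% of that stretch. Concerning the order, the blind forecast that C1-C4 would change before C6-O8 along the path holds: along the path C6-O8 lags behind C1-C4. The forecast that the path would run in two stages does not hold: along the path the bonds change in one stage.

Past the saddle point we read the same two gaps once again. 50% into the stretch of the path in which the bonds change, the electronic energy at B3LYP-D3(BJ)/def2-SVP in the gas phase stands at 9.4 kcal/mol above the complex of the two partners; C1-C4 is 1.71 Å long (bond order 0.70), C6-O8 is 2.17 Å long (0.31). At 50% of that stretch the path is not yet at its end: the energy there lies 44.6 kcal/mol above the minimum at the product end of the path. The step comes with a -35.2 kcal/mol reaction energy in electronic energy between the minima at the two ends of the path at B3LYP-D3(BJ)/def2-SVP in the gas phase.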